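Bonds to make and break, labels as in `Clc1ccccc1C[C:2]#[CH:4].C[S:1][OH:3]>>C[S@:1](/[CH:4]=[CH:2]/Cc1ccccc1Cl)=[O:3]`: C2-H3 forms, C4-S1 forms, O3-H3 breaks. As drawn, from left to right, this step is a syn addition of a sulfenic acid to an alkyne over five centres, giving the vinyl sulfoxide. The alkyne, `[CH:4]#[C:2]Cc1ccccc1Cl`, is terminal: C4 is the end carbon and carries its own hydrogen, and C2 carries a methylene group. That methylene joins a six-membered benzene ring, and a chlorine is on the neighbouring ring carbon. The other reactant, `C[S:1][OH:3]`, is methanesulfenic acid: S1 bears a methyl group and O3, and O3 bears H3. H3 passes from O3 to C2, and S1 bonds to C4 in the same step. C2-C4 is a triple bond in the alkyne and a double bond in the product, `C[S@@:1](=[O:3])/[CH:4]=[CH:2]/Cc1ccccc1Cl`. The sulfur-oxygen link is drawn single in the acid and double in the product, where O3 has no hydrogen. In the product S1 has the methyl group, O3 and C4 around it and is drawn as a stereocentre. On the new double bond, C4 carries S1 and its own hydrogen, and C2 carries the former H3 and the methylene. S1 and the methylene stand on opposite sides as drawn, which puts S1 and H3 on the same side. The level is B3LYP-D3(BJ)/def2-SVP throughout, and the kind of energy is electronic; every barrier is taken from the separated molecules; every structure stays as optimised in the gas phase; a solvent model changes the energy alone. This step's barrier is 9.6 kcal/mol in the gas phase and 11.9 kcal/mol in a conductor-like polarizable continuum model of acetonitrile, and the shift is +2.3 kcal/mol. Across the 338 steps counted in this class, the shift of the barrier has +3.0 kcal/mol as its median and +2.3 kcal/mol to +3.7 kcal/mol as the span of eight in ten; this step, itself counted, lies at the lower edge of that span. Where a further step of this class comes in, to get the barrier in the conductor-like model of acetonitrile, add 3.0 kcal/mol to the one in the gas phase; the margin on that is 0.7 kcal/mol (so far does the span reach from its median); the margin takes up the spread of the shift: how near a continuum model comes to a real solvent is another matter. Carried out on this step, the rule gives 9.6 kcal/mol plus 3.0 kcal/mol, that is 12.6 kcal/mol, beside 11.9 kcal/mol computed in the conductor-like model of acetonitrile, and that leaves 0.7 kcal/mol, inside the margin; with nothing added the gap would be 2.3 kcal/mol.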